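What does it cost to close the five-membered ring of this cation, and where does the step end?

The step as drawn is `CC[C:4](C(=[OH+])/[CH:9]=[CH:3]/C)=[CH2:1]>>CC[C+:4]1C(O)=[CH:9][C@H:3](C)[CH2:1]1`. The step drawn here, read from left to right, is a Nazarov cyclisation.

Read the reactant from its centre. A protonated carbonyl group carries two alkene arms. On one arm stands C4, which bears an ethyl group and is double-bonded to the methylene carbon C1. On the other stands C9, double-bonded to C3, which bears a methyl group. The product holds a ring of C1, C3, C9, the hydroxyl-bearing carbon and C4, and the formal positive charge now lies on C4. One bond forms, C1-C3. C1-C4 drops to a single bond, and so do C9-C3 and the carbonyl bond, while the bond from C9 to the hydroxyl-bearing carbon rises to a double bond.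

Three questions are open. Does either end of the new bond take up charge on the way? How long is that bond at the saddle point? How far has it come there?

The charges are IAO charges and the bond orders are of Wiberg's kind, in the IAO basis, at B3LYP-D3(BJ)/def2-SVP. The two ends of the new bond start as C1 with a charge of -0.19 e at the reactant end of the path and C3 with a charge of 0.03 e. The saddle point has C1 with a charge of -0.22 e at the transition state and C3 with a charge of 0.00 e. Between these two atoms the optimised structure has C1-C3 at 2.13 Å, on the way to C1-C3 at 1.54 Å at the product end of the path. Three of the bonds in play there carry a C1-C3 bond order of 0.42 at the transition state, a C1-C4 bond order of 1.43 and a C9-C3 bond order of 1.34. C1-C3 stands at 41% of its change in bond order, and the transition state is central. Along the path the bonds change in one stage.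

Now the energies. Unless something else is named, an energy here is a free energy (low modes after Grimme, 1 M) at ωB97M-V/def2-TZVP on geometries from B3LYP-D3(BJ)/def2-SVP in the gas phase, and a barrier is counted from the reactant at its lowest located minimum. The climb to the saddle point comes out as a barrier of 15.6 kcal/mol in free energy (low modes after Grimme, 1 M) above the reactant at its lowest located minimum at ωB97M-V/def2-TZVP//B3LYP-D3(BJ)/def2-SVP in the gas phase. The step closes with a reaction energy in free energy (low modes after Grimme, 1 M) between the separate, relaxed molecules of the two sides at ωB97M-V/def2-TZVP//B3LYP-D3(BJ)/def2-SVP in the gas phase that comes to -7.6 kcal/mol.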